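`CO[C:2]1=[N:9][C@@H:5]([Si](C)(C)C)[CH2:4]1>>CO[C:2](/[N:9]=[CH:5]\[Si](C)(C)C)=[CH2:4]`

`CO[C:2]1=[N:9][C@@H:5](c2ccncc2)[CH2:4]1>>CO[C:2](/[N:9]=[CH:5]\c1ccncc1)=[CH2:4]`

The pair shown is made of two reactions of a single class: from left to right as drawn, a four-electron ring opening of a 1-azetine each time.

In the trimethylsilyl member and the 4-pyridyl member alike, the left-hand side holds a four-membered ring of C2, N9, C5 and C4. C2 bears a methoxy group and is joined to N9 by a double bond; C4 is a methylene carbon between C2 and C5; C5 carries one hydrogen. The right-hand side of each reaction has lost this four-membered ring and is an open chain of C4, C2, N9 and C5. C4-C5 breaks, and C4 is left as a methylene end on C2. C4-C2 rises to a double bond. N9-C5 rises to a double bond. C2-N9 drops to a single bond.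

The one change between the members is the group on C5. In the trimethylsilyl member it is a silicon atom with three methyl groups, bonded to C5 through silicon. In the 4-pyridyl member it is a six-membered ring with one nitrogen, bonded to C5 through the ring carbon opposite that nitrogen. On the left-hand side the group stands directly on C5, an end of the bond that breaks. On the right-hand side it stands on that same atom, an end of N9-C5.

The reaction energies compared are electronic ones, from the single level B3LYP-D3(BJ)/def2-SVP; the same structures, those optimised in the gas phase, are used in both media; two reaction energies within 1.0 kcal/mol of each other are too close to call; otherwise the more negative one is named as the lower; both reaction energies are defined alike: the difference between the reactant and the product, each at its lowest located minimum, with the left-hand side subtracted.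

In the gas phase the trimethylsilyl member shows a reaction energy of 1.7 kcal/mol, the 4-pyridyl member one of 3.6 kcal/mol; the two differ by 1.9 kcal/mol, with the trimethylsilyl member the lower.

The trimethylsilyl member's reaction energy in a conductor-like polarizable continuum model of toluene amounts to 2.0 kcal/mol, the 4-pyridyl member's to 3.9 kcal/mol; the two differ by 1.9 kcal/mol, with the trimethylsilyl member the lower.

The difference, the 4-pyridyl member's reaction energy less the trimethylsilyl member's, is what a formal exchange would cost or give: the 4-pyridyl member's reaction forwards together with the trimethylsilyl member's backwards.

Between the gas phase and the conductor-like model of toluene the shifts in reaction energy are +0.3 kcal/mol for the trimethylsilyl member, +0.3 kcal/mol for the 4-pyridyl member; the difference is +1.9 kcal/mol both times: unchanged to the tenth.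

In this class, where 313 pairs of 264 reactions are counted, the median sizes are 0.5 kcal/mol for the shift of a reaction energy and 0.2 kcal/mol for the change of a difference; in eight pairs out of ten the change stays at 0.5 kcal/mol or less; of 232 pairs with a lower member in the gas phase, that member is still the lower in the conductor-like model of toluene in 225, the other one in none, and the call is too close in 7; that count includes this pair.

On a further pair from this class, estimate the difference in the conductor-like model of toluene by the one in the gas phase; eight times out of ten the two lie within 0.5 kcal/mol; the ranking is kept in 225 of 232 ranked pairs; single reaction energies are shifted at least twice as much, 0.5 kcal/mol against 0.2 kcal/mol in the median; agreement between the two settings is counted; the accuracy of the continuum model is a separate matter.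

The rule holds exactly here: the difference is the same to the tenth at both settings; the ranking is the same both times: the trimethylsilyl member lies lower in the gas phase and in the conductor-like model of toluene.

How often such an estimate holds was counted on some computed cases of the class; for further cases it may hold less often.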